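Notes to self on this pair of cycloadditions. Both paths start from the same two molecules. One is `Br[C:1]#[N+:5][O-:7]`, a chain of C1, N5 and O7 with bromine on C1, the formal plus charge on N5 and the formal minus on O7. The other is `C1C[CH:3]=[C:2](C2OCCO2)C1`, a cyclopentene whose ring double bond runs between C2 and C3. C3 carries a hydrogen. C2 carries a dioxolane ring, a five-membered ring with two oxygens, attached through the carbon between those oxygens.

What the paths share: the carbon end and the oxygen end of the chain each bond to one alkene carbon, in the same step, and a new five-membered ring of C1, N5, O7, C2 and C3 closes onto the carbocycle. Either way C3-C2 drops to a single bond. C1-N5 is drawn triple on the left and double on the right. Bromine stays on C1, and the formal charges are gone from the drawn products. At either transition state the reacting atoms form a ring of five atoms.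

The fork is only a matter of which end goes to which alkene carbon. Path 1 is `Br[C:1]#[N+:5][O-:7].C1C[CH:3]=[C:2](C2OCCO2)C1>>Br[C:1]1=[N:5][O:7][C@@:2]2(C3OCCO3)CCC[C@@H:3]12`. Here C1-C3 forms and O7-C2 forms, which puts the ring oxygen on the carbon bearing the dioxolane. Path 2 is `Br[C:1]#[N+:5][O-:7].C1C[CH:3]=[C:2](C2OCCO2)C1>>Br[C:1]1=[N:5][O:7][C@H:3]2CCC[C@@:2]12C1OCCO1`. Here C1-C2 forms and O7-C3 forms, which puts C1 on the carbon bearing the dioxolane and the ring oxygen on the carbon bearing the hydrogen. The two products are regioisomers, each a fused bicycle with the same atoms.

Open questions for later me: how far have the new bonds come at each saddle point, how high is each barrier over the separated pair, and which pairing comes out with the lower one?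

Bond orders are Wiberg bond orders in the IAO basis, at B3LYP-D3(BJ)/def2-SVP. Start with C1 on C3 and O7 on C2. The optimised saddle point has lengths of 2.30 Å for C1-C3 and 2.47 Å for O7-C2 at the transition state of path 1. How far along are those two bonds? C1-C3 has covered 23% of the way to its product bond order, and O7-C2 has covered 17% of the way to its product bond order.

Now the other pairing, C1 on C2 and O7 on C3. Here the optimised structure has lengths of 2.32 Å for C1-C2 and 2.42 Å for O7-C3 at the transition state of path 2. Same question for these two bonds: C1-C2 has covered 23% of the way to its product bond order, and O7-C3 has covered 19% of the way to its product bond order.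

And where along the reaction do these two saddle points sit? The transition state is early in both paths.

Time for energies. Unless something else is named, an energy here is an electronic energy at ωB97M-V/def2-TZVP on geometries from B3LYP-D3(BJ)/def2-SVP in the gas phase and a barrier is counted from the separated molecules. Both paths share that zero, the same two separated molecules, and each barrier is read from there. How high is each one? From path 2 to path 1 the barrier in electronic energy above the separated molecules at ωB97M-V/def2-TZVP//B3LYP-D3(BJ)/def2-SVP in the gas phase goes down by 1.2 kcal/mol, from 9.0 kcal/mol to 7.8 kcal/mol. With that gap in hand, path 1 is favoured over path 2, of the paths computed.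

What about the two regioisomeric products, each measured against the same starting pair? The reaction energy in electronic energy between the separate, relaxed molecules of the two sides at ωB97M-V/def2-TZVP//B3LYP-D3(BJ)/def2-SVP in the gas phase on path 1, -65.3 kcal/mol, is lower than that on path 2, -63.8 kcal/mol.

One more look at the two saddle points, this time with the energies taken where the geometries came from: the barrier in electronic energy above the separated molecules at B3LYP-D3(BJ)/def2-SVP in the gas phase on path 2, 3.4 kcal/mol, and that on path 1, 2.6 kcal/mol, are about the same.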